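`Fc1ccc(-c2nc3[nH]c[cH:9][c:8]3[c:3](-[n:4]3[c:2](=[O:10])[nH]c4cnc[cH:7][c:6]43)[cH:1]2)c(F)c1`

We begin at the far end of this drawing, on the difluorophenyl ring, and step from it onto the pyridine ring of the azaindole, which carries a fused pyrrole ring at C8. Beside C8 sits C3, and C3 is bonded to N4 of a bicycle in which a cyclic urea is fused to a second pyridine ring. That N4-C3 bond is our moving part. What happens here is a biaryl-type turn through the plane. Next to the axis, C8 belongs to a fused ring, C1 bears a hydrogen, C6 belongs to a fused ring and C2 bears a carbonyl oxygen. Going through the plane brings C6 past C1 and C2 past C8. A neural network potential named OrbMol v2 yielded both energies and geometries.

The forecaster saw both sides of the bond as crowded, though neither carried a large group beside the axis. In the flat form, the forecaster reasoned, H7 would meet H1 much as hydrogens meet in an ordinary biaryl, with the wide exterior angles of the urea ring easing that contact a little. The real cost was placed at the other edge, where O10 was pushed against H9 and C8; the pyrrole ring splayed H9 away and its polarised hydrogen drew the oxygen slightly, yet neither effect was thought to remove the repulsion. Conjugation through the nitrogen was given little weight, because its lone pair already served the urea. The forecaster therefore pictured a strongly twisted start that stopped short of perpendicular. Since the flat transition state could bend the bond and open its angles, the barrier was judged moderate, well above plain biphenyl and far below a tetra-ortho system.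

Now we put the calculation on the board. Barriers start from the starting minimum, in gas-phase electronic energy. We read off a climb of 10.7 kcal/mol to the saddle point. One starting conformer stands behind the barrier. For the barrier the guess stood at 11.0 kcal/mol, 0.3 kcal/mol too high. Where does the turn finish? The end lies at 0.7 kcal/mol against the start, which counts as level. We move on to the geometry and follow the rings through the turn. In the starting form the twist of one ring against the other is about 45°, at the top of the barrier 4°, in the final form about 50°. On the twist at the start the forecaster offered 66°, which is about 21° too wide. At the top of the barrier the torsion C6-N4-C3-C8 comes to -173°. Let us look along both edges of the molecule. Where C6 passes C1, the nearest approach is H7···H1 at 1.67 Å. Where C2 passes C8, O10···H9 closes to 2.04 Å at the top of the barrier. The potential approximates ωB97M-V/def2-TZVPD. We finish with the atoms at the axis itself. The angle C2-N4-C3 passes from 124° through 125° at the top of the barrier to 124°. N4-C3 is 1.43 Å at the top of the barrier, against 1.41 Å in the starting form and 1.41 Å in the final form. The passage with C6 facing C8 was not computed.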